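`N=[C:6]=[N:7]C[C:3](O)=[O:9]`

Two bonds have to be made in this step: C3-N7 forms and C6-O9 forms. Nothing is cut outright. Start from the drawn reactant, `N=[C:6]=[N:7]C[C:3](O)=[O:9]`. It carries a carbodiimide unit at one end and a carboxylic acid group at the other, with a single methylene carbon between N7 and C3. C6 is the central carbon of the carbodiimide unit, doubly bonded to N7 and to the terminal nitrogen that bears the hydrogen. C3 is the acid carbon and O9 is its doubly bonded oxygen.

Now draw the product, `[H]/N=[C:6]1/[O:9][C:3]2(O)C[N:7]12`. N7 has attached itself to the acid carbon, so a three-membered ring of N7, C3 and the methylene carbon appears. O9 has attached itself to C6, so a second small ring of C6, O9, C3 and N7 appears, sharing one edge with the three-membered one. In the drawing C3-O9 drops to a single bond, and N7-C6 drops to a single bond as well. The hydroxyl group stays on C3 and the terminal nitrogen keeps its double bond to C6. At the saddle point the reacting atoms form a ring of four atoms.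

For somebody planning a route, two questions come up. How high is the climb to that saddle point? And how much does the answer move when the same structures are handed to another level of theory?

A word on bookkeeping comes next: energies are given in electronic energy at B3LYP-D3(BJ)/def2-SVP in the gas phase, unless something else is named, and a barrier is counted from the minimum at the reactant end of the path. With those structures in hand, the calculation finds a 60.4 kcal/mol barrier in electronic energy above the minimum at the reactant end of the path at B3LYP-D3(BJ)/def2-SVP in the gas phase. The other end of the path is described by a reaction energy in electronic energy between the minima at the two ends of the path at B3LYP-D3(BJ)/def2-SVP in the gas phase that comes to 52.9 kcal/mol.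

Take the closest relative of the starting level next. There the step has a 60.2 kcal/mol barrier in electronic energy above the minimum at the reactant end of the path at B3LYP/def2-SVP//B3LYP-D3(BJ)/def2-SVP in the gas phase. Set against the starting point, going from B3LYP-D3(BJ)/def2-SVP to B3LYP/def2-SVP//B3LYP-D3(BJ)/def2-SVP, in electronic energy in the gas phase, moves the barrier, counted from the minimum at the reactant end of the path, by 0.2 kcal/mol, which counts as about the same. The product end comes with a reaction energy in electronic energy between the minima at the two ends of the path at B3LYP/def2-SVP//B3LYP-D3(BJ)/def2-SVP in the gas phase that comes to 52.6 kcal/mol.

Next in line is a level that changes both parts of its name. It assigns the step a 57.3 kcal/mol barrier in electronic energy above the minimum at the reactant end of the path at M06-2X/def2-TZVP//B3LYP-D3(BJ)/def2-SVP in the gas phase. For the comparison, going from B3LYP-D3(BJ)/def2-SVP to M06-2X/def2-TZVP//B3LYP-D3(BJ)/def2-SVP, in electronic energy in the gas phase, lowers the barrier, counted from the minimum at the reactant end of the path, by 3.1 kcal/mol. Alongside it stands a reaction energy in electronic energy between the minima at the two ends of the path at M06-2X/def2-TZVP//B3LYP-D3(BJ)/def2-SVP in the gas phase that comes to 45.4 kcal/mol.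

One level remains. Here the computed result is a 56.0 kcal/mol barrier in electronic energy above the minimum at the reactant end of the path at ωB97M-V/def2-TZVP//B3LYP-D3(BJ)/def2-SVP in the gas phase. Its product end has a reaction energy in electronic energy between the minima at the two ends of the path at ωB97M-V/def2-TZVP//B3LYP-D3(BJ)/def2-SVP in the gas phase that comes to 45.4 kcal/mol. As for the distance from the starting point, going from B3LYP-D3(BJ)/def2-SVP to ωB97M-V/def2-TZVP//B3LYP-D3(BJ)/def2-SVP, in electronic energy in the gas phase, lowers the barrier, counted from the minimum at the reactant end of the path, by 4.4 kcal/mol.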